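`C[C:9]#[N+:4][CH2-:2].C[C:6]#[C:1]c1ccc(Br)cc1`

How do I work out what happens when this nitrile ylide meets this alkyne?

Start with the bonds that have to be made and broken. Two bonds have to be made, C9-C6 and C2-C1. No bond breaks in the drawing: C6-C1 and N4-C9 each stand as a triple bond on the left and as a double bond on the right. Here is the whole reaction with its labels: `C[C:9]#[N+:4][CH2-:2].C[C:6]#[C:1]c1ccc(Br)cc1>>C[C:9]1=[N:4][CH2:2][C:1](c2ccc(Br)cc2)=[C:6]1C`.

Read the left side slowly. In the ylide, C2 is a methylene end with a formal negative charge. It is joined to N4, which has a formal positive charge, and N4 is triply bonded to C9, which carries a methyl group. In the alkyne, C6 carries a methyl group and C1 carries the bromophenyl group.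

Now the right side. C9 is joined to C6, and C2 is joined to C1. Both methyl groups have stayed on their carbons, and the bromophenyl group has stayed on C1. C2 now stands between N4 and C1 as the methylene group of the ring. The drawn product holds a five-membered ring with one nitrogen atom in it.

The step drawn here, read from left to right, is a 1,3-dipolar cycloaddition of a nitrile ylide to an alkyne.

For the numbers we need two conventions. Barriers are counted from the complex of the two partners; unless something else is named they are given in electronic energy, in the gas phase, at B3LYP-D3(BJ)/def2-SVP. Also, by bond order is meant the Wiberg bond order in the IAO basis, by charge the IAO charge. The path has a single stage.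

Take the two atom pairs that have to join, C9 with C6 and C2 with C1: at 1% of the stretch of the path in which the bonds change the electronic energy at B3LYP-D3(BJ)/def2-SVP in the gas phase is 8.8 kcal/mol above the complex of the two partners, with C9-C6 at 2.65 Å (bond order 0.07), C2-C1 at 2.94 Å (0.04).

Where does the transition state lie? The transition state lies at 29% of the stretch of the path in which the bonds change.

How high does the climb go? The calculation finds a barrier in electronic energy above the complex of the two partners at B3LYP-D3(BJ)/def2-SVP in the gas phase that comes to 12.1 kcal/mol. Beside it stands a barrier in electronic energy above the complex of the two partners at ωB97M-V/def2-TZVP//B3LYP-D3(BJ)/def2-SVP in the gas phase that comes to 13.9 kcal/mol.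

How far have the bond changes come at the transition state? Judged by how far the bond changes have come at the transition state, 19% on average (under 40% early, over 60% late), the transition state is early; the per cent of the stretch says where it lies on the way, which is another measure.

Now look once more at the same two pairs, C9 with C6 and C2 with C1: at 98% of the stretch of the path in which the bonds change the electronic energy at B3LYP-D3(BJ)/def2-SVP in the gas phase is 61.2 kcal/mol below the complex of the two partners, with C9-C6 at 1.60 Å (bond order 1.01), C2-C1 at 1.62 Å (0.95).

At 98% of that stretch the path is not yet at its end: the energy there lies 23.7 kcal/mol above the minimum at the product end of the path. The step as a whole has a -84.9 kcal/mol reaction energy in electronic energy between the minima at the two ends of the path at B3LYP-D3(BJ)/def2-SVP in the gas phase.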